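`CC/[CH:7]=[N+:8](/C)[CH2-:1].CO[C:4]#[CH:9]`

Trace this step along its path from the structures onward, and say where its transition state lies and how high its barrier stands.

The ring in which the bonds change has five atoms: C1, N8 and C7 from one partner, C4 and C9 from the other. The reaction as drawn is `CC/[CH:7]=[N+:8](/C)[CH2-:1].CO[C:4]#[CH:9]>>CC[C@H:7]1[N:8](C)[CH2:1][CH:9]=[C:4]1OC`. The step drawn here, read from left to right, is a 1,3-dipolar cycloaddition of an azomethine ylide to an alkyne.

In `CC/[CH:7]=[N+:8](/C)[CH2-:1]`, C7 holds an ethyl group and one hydrogen and is double-bonded to N8. N8 holds a methyl group and the formal positive charge, and C1, a methylene end joined to N8, holds the formal negative charge. In `CO[C:4]#[CH:9]`, C4 holds a methoxy group and is triple-bonded to C9, which holds one hydrogen.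

Two bonds form. C7-C4 forms between the carbon bearing the ethyl group and the carbon bearing the methoxy group; C1-C9 forms between the methylene end and the alkyne carbon bearing hydrogen. In the drawing, C7-N8 drops to a single bond and C4-C9 drops to a double bond. The result is `CC[C@@H:7]1[C:4](OC)=[CH:9][CH2:1][N:8]1C`, a ring of five atoms, N8, C1, C9, C4 and C7, with its one double bond between C4 and C9 and with the formal charges gone.

Three things remain open: the place of the transition state on the path, the height of the barrier, and the distance the bond changes have covered at that point. For the numbers that answer them, barriers are counted from the complex of the two partners; unless something else is named they are given in electronic energy, in the gas phase, at B3LYP-D3(BJ)/def2-SVP. Bond orders are Wiberg bond orders in the IAO basis and charges are IAO charges.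

Where does the transition state lie? The transition state lies at 20% of the stretch of the path in which the bonds change. The atoms to look at there are C7 and C4, then C1 and C9. 20% into the stretch of the path in which the bonds change, the electronic energy at B3LYP-D3(BJ)/def2-SVP in the gas phase stands at 2.5 kcal/mol above the complex of the two partners; C7-C4 is 2.41 Å long (bond order 0.18), C1-C9 is 2.77 Å long (0.15).

How high is the barrier? The calculation finds a barrier of 2.5 kcal/mol in electronic energy above the complex of the two partners at B3LYP-D3(BJ)/def2-SVP in the gas phase. Right beside it stands a barrier of 3.9 kcal/mol in electronic energy above the complex of the two partners at ωB97M-V/def2-TZVP//B3LYP-D3(BJ)/def2-SVP in the gas phase.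

How far have the bond changes come at the transition state? Judged by how far the bond changes have come at the transition state, 15% on average (under 40% early, over 60% late), the transition state is early; the per cent of the stretch says where it lies on the way, which is another measure. The path runs in one stage.

Now C7 and C4 again, with C1 and C9. 98% into the stretch of the path in which the bonds change, the electronic energy at B3LYP-D3(BJ)/def2-SVP in the gas phase stands at 72.6 kcal/mol below the complex of the two partners; C7-C4 is 1.55 Å long (bond order 0.94), C1-C9 is 1.66 Å long (0.95).

The point at 98% of that stretch is not the path's end: its energy stands 17.9 kcal/mol above the minimum at the product end of the path. Computed, the step has a reaction energy in electronic energy between the minima at the two ends of the path at B3LYP-D3(BJ)/def2-SVP in the gas phase that comes to -90.5 kcal/mol.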